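How large is the barrier of the step below in two kinds of calculation on one set of geometries, where does it stand among the steps of its class, and what is to be allowed for on a next step of that class? In the reaction `Fc1cccc([C:5]#[N+:3][S-:8])c1.CS[CH:6]=[CH2:4]>>CS[C@@H:6]1[S:8][N:3]=[C:5](c2cccc(F)c2)[CH2:4]1`, a meta-fluorophenyl ring sits on C5 and a methylthio group on C6. As drawn, from left to right, this step is a 1,3-dipolar cycloaddition of a nitrile sulfide to an alkene. The nitrile sulfide `Fc1cccc([C:5]#[N+:3][S-:8])c1` is a chain of three atoms, C5, N3 and S8, with S8 at its end. C5 is joined to N3 by a triple bond, N3 carries a formal positive charge and S8 a formal negative charge. The aryl ring is bonded directly to C5, and its fluorine stands meta to that link. The alkene `CS[CH:6]=[CH2:4]` is methyl vinyl sulfide: C6 and C4 share the double bond, C6 carries one hydrogen and the sulfur of the methylthio group, and C4 is a methylene end with two hydrogens. Two bonds form: C5-C4 joins the carbon end of the chain to the methylene end, and S8-C6 joins the sulfur end to the carbon that bears the methylthio group. Of the bonds already present, C4-C6 drops to a single bond, and C5-N3, a triple bond as drawn in the reactant, stands as a double bond in the product. No bond breaks. The product `CS[C@@H:6]1[S:8][N:3]=[C:5](c2cccc(F)c2)[CH2:4]1` holds a new five-membered ring of S8, N3, C5, C4 and C6, with formal charges gone, and C6 is now a stereocentre bearing two sulfur atoms, S8 and the methylthio sulfur. Counted from the complex of the two partners: electronic energies, gas phase, geometries from B3LYP-D3(BJ)/def2-SVP throughout. The two molecules first bind to a complex that lies 10.1 kcal/mol below them at B3LYP-D3(BJ)/def2-SVP; from the separated molecules the saddle point stands at 1.3 kcal/mol: the barriers here count from the complex, where the climb starts. The depth of the complex is no sharp number here: in a double-zeta basis close partners borrow each other's basis functions, and that lowers both the complex and the transition state by a few kcal/mol against the separated molecules. The barrier of this step: 11.4 kcal/mol at B3LYP-D3(BJ)/def2-SVP; 11.7 kcal/mol at B3LYP-D3(BJ)/def2-TZVP; the move, +0.3 kcal/mol. The 667 steps of its class computed alike show +0.7 kcal/mol in the median for that change, eight of ten between +0.1 kcal/mol and +1.1 kcal/mol: this step lies inside that span. Add the class's median to a barrier at B3LYP-D3(BJ)/def2-SVP: in eight of ten or more of these steps the sum lay within 0.6 kcal/mol of the barrier at B3LYP-D3(BJ)/def2-TZVP; on a next step of the class allow for as much. On this step itself 11.4 kcal/mol with the median added gives 12.1 kcal/mol, 0.4 kcal/mol from the 11.7 kcal/mol at B3LYP-D3(BJ)/def2-TZVP: within that allowance; with nothing added the two barriers lie 0.3 kcal/mol apart; this step is itself among the 667 steps counted.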